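The bonds to be made and broken are read off `COC[NH2+:1][BH3-:6].C1CC1[N:7]=[CH2:2]>>COC[NH:1][BH2:6].C1CC1[NH:7][CH3:2]`: H1-N7 and H6-C2 form, H1-N1 and B6-H6 break. The step drawn here, read from left to right, is a transfer of two hydrogens from an amine borane to an imine. The amine borane `[BH3-:6][NH2+:1]COC` joins nitrogen and boron through the bond B6-N1. N1 carries a formal positive charge and bears a methoxymethyl group, H1 and one further hydrogen. B6 carries a formal negative charge and bears H6 and two further hydrogens. The imine `[CH2:2]=[N:7]C1CC1` has the double bond C2-N7. C2 is a methylene end, and N7 bears a cyclopropyl group and no hydrogen. C2-N7 drops to a single bond. In `[CH3:2][NH:7]C1CC1`, C2 is now a methyl carbon and N7 bears the former H1; in `[BH2:6][NH:1]COC`, neither N1 nor B6 carries a formal charge, N1 bears one hydrogen and B6 two. Electronic energies in the gas phase, barriers from the separated molecules; both levels on geometries from B3LYP-D3(BJ)/def2-SVP. From B3LYP/def2-SVP to B3LYP-D3(BJ)/def2-SVP this step's barrier goes from 16.6 kcal/mol to 7.5 kcal/mol: by -9.1 kcal/mol. The median move among 122 steps of its class computed alike is -7.3 kcal/mol; eight of ten moves range from -8.3 kcal/mol to -5.9 kcal/mol: this step lies under the lower end of that span. The B3LYP-D3(BJ)/def2-SVP barrier of a next step computed alike is estimated from its B3LYP/def2-SVP barrier by adding the class's median, and 1.4 kcal/mol is the allowance: for eight of ten or more of the counted steps the allowance was enough. If nothing is added, this step's barrier at B3LYP/def2-SVP is 9.1 kcal/mol off the one at B3LYP-D3(BJ)/def2-SVP; the sum with the median is 9.3 kcal/mol, 1.8 kcal/mol the distance left: outside the allowance. This step is one of the 122 steps counted. This step's barrier is better taken from ωB97M-V/def2-TZVP, which on the same geometries gives 15.8 kcal/mol.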